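In the reactant `CS[C:1](=[S:2])[O:5][CH2:9][CH2:8]F`, C1 bears the thiocarbonyl sulfur S2, a methylthio group and the ester oxygen O5. O5 is joined to the methylene carbon C9, and C9 to C8, which carries the fluorine and, among its hydrogens, H8. The step as drawn is `CS[C:1](=[S:2])[O:5][CH2:9][CH2:8]F>>CS[C:1]([SH:2])=[O:5].F[CH:8]=[CH2:9]`. As drawn, from left to right, this step is a Chugaev elimination. The drawing demands that H8-S2 forms, while H8-C8 and C9-O5 break. C8-C9 rises to a double bond, O5-C1 rises to a double bond, and C1-S2 drops to a single bond. At the transition state the reacting atoms form a ring of six atoms.

The forecaster reasoned that the fluorine on C8 would make H8 somewhat more acidic and would ease its transfer to sulfur. It pictured some positive character on C9 at the transition state. It reasoned that fluorine one carbon away would destabilize that character. The forecaster judged that the two effects would largely cancel. It expected a barrier close to that of the unsubstituted parent ester.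

For the overall energy, the forecaster reasoned that exchanging the thiocarbonyl for a carbonyl would be strongly favorable. It expected the new sulfur-hydrogen and carbon-carbon pi bonds to compensate only partly for the lost carbon-hydrogen and carbon-oxygen bonds. It also thought fluorine would be a little less comfortable on an alkene carbon than on a saturated one. The forecaster concluded that the fragmentation would be uphill in electronic energy.

Energies are given in electronic energy at ωB97M-V/def2-TZVP//B3LYP-D3(BJ)/def2-SVP in the gas phase, unless something else is named, and a barrier is counted from the reactant at its lowest located minimum. The calculation finds a 49.9 kcal/mol barrier in electronic energy above the reactant at its lowest located minimum at ωB97M-V/def2-TZVP//B3LYP-D3(BJ)/def2-SVP in the gas phase. The blind forecast of 33.0 kcal/mol for the barrier in electronic energy above the reactant at its lowest located minimum at ωB97M-V/def2-TZVP//B3LYP-D3(BJ)/def2-SVP in the gas phase came out 16.9 kcal/mol too low.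

This bare electronic figure is only the first rung of a ladder. Zero-point energy is the vibrational energy that a molecule keeps even in its lowest vibrational state. Going from electronic energy to electronic energy with zero-point energy at B3LYP-D3(BJ)/def2-SVP in the gas phase lowers the barrier, counted from the reactant at its lowest located minimum, by 5.2 kcal/mol. Counted that way, the saddle point carries a 44.7 kcal/mol barrier in electronic energy with zero-point energy above the reactant at its lowest located minimum at ωB97M-V/def2-TZVP//B3LYP-D3(BJ)/def2-SVP in the gas phase. Enthalpy comes next, with a 44.8 kcal/mol barrier in enthalpy above the reactant at its lowest located minimum at ωB97M-V/def2-TZVP//B3LYP-D3(BJ)/def2-SVP in the gas phase. Going from electronic energy to enthalpy at B3LYP-D3(BJ)/def2-SVP in the gas phase lowers the barrier, counted from the reactant at its lowest located minimum, by 5.1 kcal/mol. The following rung brings a 44.4 kcal/mol barrier in free energy (harmonic, 1 atm) above the reactant at its lowest located minimum at ωB97M-V/def2-TZVP//B3LYP-D3(BJ)/def2-SVP in the gas phase. Going from electronic energy to free energy (harmonic, 1 atm) at B3LYP-D3(BJ)/def2-SVP in the gas phase lowers the barrier, counted from the reactant at its lowest located minimum, by 5.5 kcal/mol. The treatment of the low modes brings a 44.5 kcal/mol barrier in free energy (low modes after Grimme, 1 atm) above the reactant at its lowest located minimum at ωB97M-V/def2-TZVP//B3LYP-D3(BJ)/def2-SVP in the gas phase. The standard state comes last, with a 44.4 kcal/mol barrier in free energy (harmonic, 1 M) above the reactant at its lowest located minimum at ωB97M-V/def2-TZVP//B3LYP-D3(BJ)/def2-SVP in the gas phase and a 44.5 kcal/mol barrier in free energy (low modes after Grimme, 1 M) above the reactant at its lowest located minimum at ωB97M-V/def2-TZVP//B3LYP-D3(BJ)/def2-SVP in the gas phase.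

The zero of the count is a separate matter. A second starting point yields a 49.9 kcal/mol barrier in electronic energy above the minimum at the reactant end of the path at ωB97M-V/def2-TZVP//B3LYP-D3(BJ)/def2-SVP in the gas phase.

The step ends at `CSC(=O)S` and `C=CF`. The path yields a reaction energy of 5.5 kcal/mol in electronic energy between the minima at the two ends of the path at B3LYP-D3(BJ)/def2-SVP in the gas phase. It also yields a reaction energy of 6.9 kcal/mol in electronic energy between the minima at the two ends of the path at ωB97M-V/def2-TZVP//B3LYP-D3(BJ)/def2-SVP in the gas phase. The products give a reaction energy of 10.3 kcal/mol in electronic energy between the separate, relaxed molecules of the two sides at ωB97M-V/def2-TZVP//B3LYP-D3(BJ)/def2-SVP in the gas phase. The blind forecast of 6.0 kcal/mol for the reaction energy in electronic energy between the separate, relaxed molecules of the two sides at ωB97M-V/def2-TZVP//B3LYP-D3(BJ)/def2-SVP in the gas phase came out 4.3 kcal/mol too low.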